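`C[C:1]1(C)[O:6][CH:4]=[C:5]1c1ccoc1>>C[C:1](C)=[C:5](c1ccoc1)[CH:4]=[O:6]`

`C[C:1]1(C)[O:6][CH:4]=[C:5]1C(=O)C(F)(F)F>>C[C:1](C)=[C:5](C(=O)C(F)(F)F)[CH:4]=[O:6]`

As drawn, from left to right, either reaction is a four-electron ring opening of a 2H-oxete.

Both reactions start from the same four-membered ring and change the same bonds. C1 carries two methyl groups and is bonded to O6 and C5; O6 links C1 to C4; C4 bears one hydrogen and is double-bonded to C5. The one bond that breaks is O6-C1, and no new bond forms between atoms that were apart. The rest of the change lies in bonds the ring already has: O6-C4 rises to a double bond, C5-C1 rises to a double bond, and C4-C5 drops to a single bond. The one group that differs stands on C5, a ring carbon that changes its double-bond partner and lies next to C1, an end of the breaking bond. In the 3-furyl member that group is a furan ring, bonded to C5 through one of its ring carbons. In the trifluoroacetyl member it is a ketone carbonyl bearing a trifluoromethyl group, with the carbonyl carbon on C5. Each ring opens to an open-chain aldehyde: C4 is the aldehyde carbon, and C1, still with its two methyl groups, is double-bonded to C5, which keeps its group.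

No lower barrier is named where the two lie within 1.0 kcal/mol; the zero of both barriers is the reactant at its lowest located minimum; no structure is optimised anew for either level: the geometries are those of B3LYP-D3(BJ)/def2-SVP; the barriers are told in electronic energy, in the gas phase.

At B3LYP-D3(BJ)/def2-SVP, the 3-furyl member has a barrier of 25.1 kcal/mol and the trifluoroacetyl member one of 18.9 kcal/mol; the gap is 6.2 kcal/mol, and the lower barrier is the trifluoroacetyl member's.

For the 3-furyl member the barrier at B3LYP-D3(BJ)/def2-TZVP is 23.3 kcal/mol, for the trifluoroacetyl member it is 17.4 kcal/mol; between the two lies a gap of 5.9 kcal/mol, the trifluoroacetyl member being the lower.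

The barriers move by -1.8 kcal/mol for the 3-furyl member and by -1.5 kcal/mol for the trifluoroacetyl member between B3LYP-D3(BJ)/def2-SVP and B3LYP-D3(BJ)/def2-TZVP; with its sign, as the trifluoroacetyl member's barrier less the 3-furyl member's, the gap reads -6.2 kcal/mol and then -5.9 kcal/mol: a move of 0.3 kcal/mol.

Across 368 counted pairs of 264 reactions in this class, the median size of a barrier's move is 1.8 kcal/mol, that of a gap's move 0.3 kcal/mol; 0.6 kcal/mol or less holds for eight of ten gaps; among the 296 pairs with a called gap at B3LYP-D3(BJ)/def2-SVP the order is the same at B3LYP-D3(BJ)/def2-TZVP for 291, the other way round for none and too close to call for 5; this pair is among those counted.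

For a further pair of this class, the gap at B3LYP-D3(BJ)/def2-TZVP is usually found within 0.6 kcal/mol of the gap at B3LYP-D3(BJ)/def2-SVP; a single barrier is another matter: its median move, 1.8 kcal/mol, is at least twice the gap's, 0.3 kcal/mol; how true either level is lies outside these numbers.

For this pair the gap's move is 0.3 kcal/mol: within the 0.6 kcal/mol of eight in ten; and the order stands: the lower barrier is the trifluoroacetyl member's at B3LYP-D3(BJ)/def2-SVP and at B3LYP-D3(BJ)/def2-TZVP.

How often such an estimate holds was counted on some computed cases of the class; for further cases it may hold less often.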